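The forecaster thought at once of an energetic, reactive dipole on seeing the two structures. The step as drawn is `COC(=O)C[C:7]#[N+:9][S-:4].C/[CH:3]=[CH:8]/OC(F)(F)F>>COC(=O)C[C:7]1=[N:9][S:4][C@H:3](C)[C@H:8]1OC(F)(F)F`.

The step drawn here, read from left to right, is a 1,3-dipolar cycloaddition of a nitrile sulfide to an alkene.

Partner A is `COC(=O)C[C:7]#[N+:9][S-:4]`, which bears S4, C7 and N9, and partner B is `C/[CH:3]=[CH:8]/OC(F)(F)F`, which bears C3 and C8. C7 carries the ester-bearing methylene, C8 the trifluoromethoxy group and C3 the methyl group. Two bonds form, C7-C8 and S4-C3. The product is drawn with a five-membered ring.

How high should the barrier be? The forecaster reasoned that the ester-bearing methylene on C7 would be mildly withdrawing. It reasoned that a dipole this reactive should add readily. The forecaster judged the trifluoromethoxy oxygen a poor donor because the trifluoromethyl group would pull its lone pairs away. That would leave the alkene close to electronically neutral. Joining C7 to C8 and sulfur to C3 was thought to be a mismatched pairing that would not be strongly disfavored. The barrier should then stand somewhat above the best case for such dipoles.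

What should the transition state look like? The forecaster reasoned that carbon-carbon bonds form from shorter distances than carbon-sulfur bonds. It expected the C7-C8 contact to be the shorter of the two, with S4-C3 the longer. The forecaster expected an early transition state since the dipole would be reactive and the reaction strongly exothermic. Both forming bonds should then be well extended.

Does the path pause on the way? The path runs in one stage.

How long are the two new contacts? The optimised structure has C7-C8 measuring 2.20 Å at the transition state. The forecast of 2.25 Å for C7-C8 came out 0.05 Å too long, which counts as a hit. The same structure has S4-C3 measuring 2.74 Å. The forecast of 2.55 Å for S4-C3 came out 0.19 Å too short. The ring of the product has C7-C8 measuring 1.53 Å at the product end of the path and S4-C3 measuring 1.86 Å.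

The charges are IAO charges and the bond orders are of Wiberg's kind, in the IAO basis, at B3LYP-D3(BJ)/def2-SVP. How far have the two bonds come on that scale? The calculation assigns a C7-C8 bond order of 0.30 at the transition state and an S4-C3 bond order of 0.27. The bonds of the partners appear with a C7-N9 bond order of 2.17 and a C8-C3 bond order of 1.57. C7-C8 has covered 31% of the way to its product bond order, and S4-C3 has covered 28% of the way to its product bond order. On average the two forming bonds stand at 30% of their change in bond order. The blind forecast that the transition state would be early holds: this is an early transition state.

How do the frontier orbitals of the partners line up? The calculation places the HOMO of partner A at -5.8 eV at B3LYP-D3(BJ)/def2-SVP and the LUMO of partner A at -0.6 eV at B3LYP-D3(BJ)/def2-SVP. Across from them lie the HOMO of partner B at -7.0 eV at B3LYP-D3(BJ)/def2-SVP and the LUMO of partner B at 0.1 eV at B3LYP-D3(BJ)/def2-SVP. The gap from the HOMO of partner B to the LUMO of partner A at B3LYP-D3(BJ)/def2-SVP, 6.4 eV, is larger than the gap from the HOMO of partner A to the LUMO of partner B at B3LYP-D3(BJ)/def2-SVP, 6.0 eV.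

What does the climb cost? Energies are given in electronic energy at ωB97M-V/def2-TZVP//B3LYP-D3(BJ)/def2-SVP in the gas phase, unless something else is named, and a barrier is counted from the complex of the two partners. The step as a whole has a reaction energy of -42.0 kcal/mol in electronic energy between the minima at the two ends of the path at ωB97M-V/def2-TZVP//B3LYP-D3(BJ)/def2-SVP in the gas phase. Reaching the transition state asks something of each partner. The electronic distortion energy of partner B at B3LYP-D3(BJ)/def2-SVP in the gas phase, 9.1 kcal/mol, is smaller than that of partner A, 16.4 kcal/mol. Against this stands an electronic interaction energy of -21.1 kcal/mol between the two distorted partners at the transition state at B3LYP-D3(BJ)/def2-SVP in the gas phase. One figure for the climb is a barrier in electronic energy above the separated molecules at B3LYP-D3(BJ)/def2-SVP in the gas phase that comes to 4.5 kcal/mol. The second figure for the climb is a barrier in electronic energy above the complex of the two partners at ωB97M-V/def2-TZVP//B3LYP-D3(BJ)/def2-SVP in the gas phase that comes to 19.2 kcal/mol. The blind forecast of 15.0 kcal/mol for the barrier in electronic energy above the complex of the two partners at ωB97M-V/def2-TZVP//B3LYP-D3(BJ)/def2-SVP in the gas phase came out 4.2 kcal/mol too low.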